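`C[CH2:2][CH:4]1C[C:8]1(N)[C:1](N)=[CH2:7]`

A ring of six atoms at the saddle point, H2, C2, C4, C8, C1 and C7, is where the bonds of this step change: `C[CH2:2][CH:4]1C[C:8]1(N)[C:1](N)=[CH2:7]>>C/[CH:2]=[CH:4]\C/[C:8](N)=[C:1](/N)[CH3:7]`. The bonds that change in this step: a carbon-hydrogen bond forms, a carbon-carbon bond breaks, a carbon-hydrogen bond breaks, two carbon-carbon single bonds become double bonds and a carbon-carbon double bond becomes a single bond; the members of its class, steps that start from one molecule, drawn from two public data sets and recomputed here, share this pattern. For the class it counts which bonds change and which of them share an atom, nothing else in the molecule; no member has more than 10 non-hydrogen atoms. The starting material is a cyclopropane whose three ring carbons are C4, C8 and an unlabelled methylene. C8 carries an amino group and an alkene arm: C1, which has an amino group of its own, joined by a double bond to the terminal methylene C7. C4 carries one hydrogen and an ethyl group. The inner carbon of that ethyl group is C2, which holds a methyl group and the hydrogen H2. H2 passes from C2 to C7: C2-H2 breaks and C7-H2 forms. C8-C4, a bond of the cyclopropane, breaks, and the three-membered ring opens. The product is an open chain with two new double bonds. C4-C2 rises to a double bond, and C4 and C2 each bear one hydrogen. C8-C1 rises to a double bond, with an amino group on each of these carbons. C7-C1 drops to a single bond, and C7 is now a methyl group on C1. B3LYP-D3(BJ)/def2-SVP, gas phase, for energies, geometries and harmonic frequencies alike; in this class one molecule passes through the saddle point, and both barriers count from the minimum at the reactant end of the path. At absolute zero the vibrations still hold energy, the zero-point energy; its change up to the saddle point corrects the electronic barrier. For this step the calculation gives 33.8 kcal/mol in electronic energy and 30.5 kcal/mol with zero-point energy: its correction is -3.3 kcal/mol. Among 41 steps of this class the correction runs from -5.2 kcal/mol to -3.6 kcal/mol in four cases of five, with -4.3 kcal/mol as its median; the step told here lies over that range. The rule to carry over: electronic barrier less 4.3 kcal/mol gives the barrier with zero-point energy, within 0.9 kcal/mol for at least four in five counted steps. Applied here the rule yields 29.5 kcal/mol, the calculation 30.5 kcal/mol; that leaves 1.0 kcal/mol, which is outside the margin. On the same geometries the more reliable ωB97M-V/def2-TZVP gives this step an electronic barrier of 41.7 kcal/mol.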